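In `CCOC(=O)[C:9](=[O:1])[CH:10]=[C:2]=[O:8]`, C9 carries the ethyl ester group and the ketone oxygen O1, and its third neighbour is C10. C10 bears one hydrogen and a double bond to C2, and C2 bears a double bond to O8, so C10, C2 and O8 form a ketene unit attached directly to the ketone. The partner `C[C:3](C(F)(F)F)=[O:4]` is a ketone as well: its carbonyl carbon C3 carries a methyl group and a trifluoromethyl group, and its oxygen is O4. The product as drawn is `CCOC(=O)[C:9]1=[CH:10][C:2](=[O:8])[O:4][C@:3](C)(C(F)(F)F)[O:1]1`.

The chain O1, C9, C10, C2 has a double bond at each end, one between O1 and C9 and one between C10 and C2, with the single bond C9-C10 in the middle. Its end atoms, O1 and C2, are the atoms bonded to the partner in the product. The partner offers two adjacent atoms, C3 and O4, joined by a double bond. Four atoms and two make a closed ring, and the product holds a six-membered ring of O1, C9, C10, C2, O4 and C3. The pairing can be read off that ring: oxygen O1 is bonded to carbon C3, and carbon C2 to oxygen O4, so each new bond joins an oxygen to a carbon.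

Two bonds form in this step, O1-C3 and C2-O4, and no bond breaks. C9-C10 rises to a double bond inside the ring, while O1-C9 and C10-C2 drop to single bonds. C3-O4 drops to a single bond too, so C3 ends up with four different neighbours, namely O1, O4, the methyl group and the trifluoromethyl group, and the product is drawn with one configuration at that centre. C2-O8 is drawn as a double bond on both sides, as the carbonyl of a cyclic ester, and the ester group on C9 keeps all its bonds as drawn.

Energies are electronic, at B3LYP-D3(BJ)/def2-SVP; the barrier is counted from the complex of the two partners; each number in a solvent rests on single points at the gas-phase geometries and is set against the gas phase; 0.5 kcal/mol or less counts as about the same. The calculation gives the step a barrier of 8.6 kcal/mol in the gas phase. With the conductor-like model, acetonitrile raises the barrier by 0.3 kcal/mol; toluene raises it by 0.2 kcal/mol: both count as about the same as in the gas phase. With SMD, acetonitrile leaves the barrier unchanged to the tenth of a kcal/mol; toluene raises it by 0.2 kcal/mol: both count as about the same as in the gas phase. The conductor-like model and SMD lie within 0.5 kcal/mol of each other in the barrier, for each solvent. Charges are IAO charges. The labelled atoms are O1 and C9 of the ketone group, C10, C2 and O8 of the ketene unit, and C3 and O4 of the partner's carbonyl group; at them O1-C3 and C2-O4 form, C9-C10 rises to a double bond, and O1-C9, C10-C2 and C3-O4 drop to single bonds. The labelled atoms bear about as much charge, whatever its sign, at the transition state as at the reactant end of the path. Take 100 steps computed alike whose labelled atoms bear about as much charge, signs aside, at the transition state: acetonitrile in the conductor-like model lowers the barrier in 47 of them, leaves it about the same in 35 and raises it in 18; this step is among the 35 with about the same barrier; in SMD acetonitrile leaves this step's barrier about the same.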